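Which bonds are new and which are gone when the two molecules of this step become one, and between which labelled atoms? In `C[C:7](=[O:5])[CH:6]=[C:10]=[O:1].CC[C:8]#[CH:2]>>CC[c:8]1[c:10](=[O:1])[cH:6][c:7](C)[o:5][cH:2]1`, a methyl group sits on C7 and an ethyl group on C8, while C6 and C2 each carry one hydrogen and C10 carries none. The step drawn here, read from left to right, is a [4+2] cycloaddition of an alpha-oxoketene with an alkyne to a 4H-pyran-4-one. On the left stand two molecules. One is the alpha-oxoketene, whose reacting stretch is the four-atom chain O5, C7, C6, C10, drawn with a double bond, a single bond and a double bond in that sequence, and with O1 on the ketene carbon C10. The other is a terminal alkyne: C2 is its end carbon, and C8 is the inner carbon of the triple bond C2-C8. On the right stands one molecule, a six-membered ring with one oxygen atom in it and a ketone group on the ring. Two bonds are new. O5-C2 forms between the acetyl oxygen and the end carbon of the alkyne. C10-C8 forms between the ketene carbon and the alkyne carbon that bears the ethyl group. No pair of atoms bonded on the left is parted on the right. Within the chain, O5-C7 drops to a single bond, C7-C6 rises to a double bond and C6-C10 drops to a single bond. C2-C8 is a double bond in the ring.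

The geometries, the harmonic frequencies and the energies all come from one level, B3LYP-D3(BJ)/def2-SVP in the gas phase; in this class two molecules become one; for both reaction energies the reactant side's energy is taken off the product side's: a difference between the separate, relaxed molecules of the two sides; each species counts as an ideal gas at 1 atm, 298.15 K. For this step the calculation gives a reaction energy of -63.9 kcal/mol in electronic energy and of -44.0 kcal/mol in free energy: its correction is +19.9 kcal/mol. +15.6 kcal/mol is the entropy term by itself: two freely moving molecules have become one, which trades translation and rotation for vibration; the rest of the correction, +4.3 kcal/mol, is zero-point energy and thermal enthalpy. Taking every class together, over 22,021 computed steps in which two molecules become one, none larger than 28 non-hydrogen atoms, the median correction is +18.1 kcal/mol, four in five from +16.1 kcal/mol to +19.7 kcal/mol; for a step whose class is not counted, that gives: electronic reaction energy plus 18.1 kcal/mol, margin 2.0 kcal/mol. The margin is too narrow for some kinds of joining, though, whose correction is only about 15 kcal/mol. In this one class 277 steps are counted: median correction +18.8 kcal/mol, four fifths of them between +17.5 kcal/mol and +20.1 kcal/mol; the step told here stands inside that range. The finer rule puts the reaction energy in free energy of a further step of the class at its electronic reaction energy plus 18.8 kcal/mol, margin 1.3 kcal/mol (how far that range reaches from its median); a margin here is on the correction alone, not on the reaction energy's own accuracy. Here the rule by the count of molecules yields -45.8 kcal/mol and the calculation -44.0 kcal/mol: a gap of 1.8 kcal/mol, inside that rule's margin of 2.0 kcal/mol. The class's rule on this step: -63.9 kcal/mol plus 18.8 kcal/mol gives -45.1 kcal/mol, 1.1 kcal/mol from the computed -44.0 kcal/mol, inside the class's margin of 1.3 kcal/mol; the nearer estimate is the class's. B3LYP-D3(BJ)/def2-SVP puts this step's electronic reaction energy too low: on the same geometries ωB97M-V/def2-TZVP gives -56.9 kcal/mol.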